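The diene is `Cl[C:3]1=[CH:5][CH:4]=[CH:1]C1`, a five-membered carbon ring. Chlorine sits on C3, one end of the diene, and the other end, C1, carries hydrogen. The partner is a quinone with two ring double bonds. Labelled for the first of them it reads `O=C1C=CC(=O)[CH:9]=[C:2]1Br`: bromine sits on C2, hydrogen on C9, and each of these carbons stands beside a carbonyl group. Labelled for the second it reads `O=C1C=C(Br)C(=O)[CH:10]=[CH:7]1`: C7 and C10 each carry hydrogen and each stand beside a carbonyl group, with the bromine-bearing carbon one atom beyond the carbonyl next to C10.

Two bonds form on every path. A reaction on C2-C9 is drawn as `Cl[C:3]1=[CH:5][CH:4]=[CH:1]C1.O=C1C=CC(=O)[CH:9]=[C:2]1Br>>O=C1C=CC(=O)[C@H:9]2[C@@H:1]3C[C@@:3](Cl)([CH:5]=[CH:4]3)[C@@:2]12Br`, and one on C7-C10 as `Cl[C:3]1=[CH:5][CH:4]=[CH:1]C1.O=C1C=C(Br)C(=O)[CH:10]=[CH:7]1>>O=C1C=C(Br)C(=O)[C@H:10]2[C@@H:1]3C[C@@:3](Cl)([CH:5]=[CH:4]3)[C@@H:7]12`. On paths 5 and 6, C3-C2 and C1-C9 form; on paths 7 and 8, C3-C9 and C1-C2 form. On paths 1 and 2, C3-C7 and C1-C10 form; on paths 3 and 4, C3-C10 and C1-C7 form. Each pair holds one endo and one exo path: paths 1, 3, 5 and 7 are endo, and paths 2, 4, 6 and 8 are exo. In the drawn products C5-C4 rises to a double bond, and C3-C5 and C4-C1 drop to single bonds, as does whichever quinone double bond is attacked.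

The forecaster reasoned that a bond to a carbon already carrying a halogen would cost more than the extra electron deficiency of C2-C9 could return, and that the paths on C7-C10 would lie below the paths on C2-C9. Within each pair the endo path was thought to lie below its exo partner. The forecaster judged that path 1 would lie slightly below path 3, since the chlorine should make C1 the more nucleophilic terminus and C10 should be the more depleted carbon. The forecaster argued that forming C3-C2 would join the chlorinated carbon to the brominated one, and that paths 7 and 8 would lie below paths 5 and 6.

Unless something else is named, barriers are counted from the separated molecules and given in electronic energy, in the gas phase, at ωB97M-V/def2-TZVP//B3LYP-D3(BJ)/def2-SVP. The blind forecast that the barriers would rise in the order path 1, path 3, path 2, path 4, path 7, path 8, path 5 and path 6 does not hold: in rising order of the barrier in electronic energy above the separated molecules at ωB97M-V/def2-TZVP//B3LYP-D3(BJ)/def2-SVP in the gas phase: path 3, 8.0 kcal/mol, and path 1, 8.2 kcal/mol, about the same; path 5, 10.4 kcal/mol, and path 7, 10.4 kcal/mol, about the same; path 4, 12.2 kcal/mol, and path 2, 12.4 kcal/mol, about the same; path 6, 13.6 kcal/mol; path 8, 14.9 kcal/mol.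

Now to the saddle points, where the reacting atoms form a ring of six atoms on every path. The bond orders are of Wiberg's kind, in the IAO basis, at B3LYP-D3(BJ)/def2-SVP. The endo path 1 shows C3-C7 at 2.20 Å and C1-C10 at 2.13 Å at the transition state of path 1, and at the transition state of path 1, C1-C10 and C3-C7 are about equally far along. For the endo path 3, C1-C7 at the transition state of path 3, 2.10 Å, is shorter than C3-C10, 2.23 Å. C3-C10 has covered 37% of the way to its product bond order at the transition state of path 3, and C1-C7 has covered 46% of the way to its product bond order. The two exo paths on C7-C10 have their own lengths: C3-C7 at the transition state of path 2, 2.28 Å, is longer than C1-C10, 2.14 Å, and C3-C10 at the transition state of path 4, 2.32 Å, is longer than C1-C7, 2.10 Å. The transition state of path 2 is central, and the transition state of path 4 is central.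

Turning to C2-C9, on the endo path 7, C3-C9 at the transition state of path 7, 2.16 Å, and C1-C2, 2.15 Å, are about the same, and at the transition state of path 7, C3-C9 and C1-C2 are about equally far along. For the exo path 8, C1-C2 at the transition state of path 8, 2.17 Å, is shorter than C3-C9, 2.25 Å, and at the transition state of path 8, C1-C2 and C3-C9 are about equally far along. The endo path 5 forms C3-C2 and C1-C9: C1-C9 at the transition state of path 5, 1.97 Å, is shorter than C3-C2, 2.49 Å, and at the transition state of path 5, C3-C2 is less advanced than C1-C9. C3-C2 has covered 24% of the way to its product bond order at the transition state of path 5, and C1-C9 has covered 53% of the way to its product bond order. The transition state of path 5 is early. For the exo path 6, C1-C9 at the transition state of path 6, 1.97 Å, is shorter than C3-C2, 2.62 Å, and at the transition state of path 6, C3-C2 is less advanced than C1-C9. The transition state of path 6 is early.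

That leaves the two endo paths on C7-C10. For this pair, the barrier in electronic energy above the separated molecules at ωB97M-V/def2-TZVP//B3LYP-D3(BJ)/def2-SVP in the gas phase of path 1 and that of path 3 lie 0.2 kcal/mol apart, which counts as about the same. Path 3 and path 1 lie too close to name a winner. Across the eight paths the calculation finds a range of 6.9 kcal/mol between the lowest and the highest value of the barrier in electronic energy above the separated molecules at ωB97M-V/def2-TZVP//B3LYP-D3(BJ)/def2-SVP in the gas phase in the series.

Then come the products. Path 7 comes to a reaction energy of -28.4 kcal/mol in electronic energy between the separate, relaxed molecules of the two sides at ωB97M-V/def2-TZVP//B3LYP-D3(BJ)/def2-SVP in the gas phase on path 7. Path 3 shows a reaction energy of -28.3 kcal/mol in electronic energy between the separate, relaxed molecules of the two sides at ωB97M-V/def2-TZVP//B3LYP-D3(BJ)/def2-SVP in the gas phase on path 3. Path 8 has a reaction energy of -26.4 kcal/mol in electronic energy between the separate, relaxed molecules of the two sides at ωB97M-V/def2-TZVP//B3LYP-D3(BJ)/def2-SVP in the gas phase on path 8. Path 6 comes to a reaction energy of -24.0 kcal/mol in electronic energy between the separate, relaxed molecules of the two sides at ωB97M-V/def2-TZVP//B3LYP-D3(BJ)/def2-SVP in the gas phase on path 6.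

Does the reaction energy go along with the barrier here?

Among the eight paths, in fifteen of the sixteen pairs that differ in both, the lower barrier in electronic energy above the separated molecules at ωB97M-V/def2-TZVP//B3LYP-D3(BJ)/def2-SVP in the gas phase goes with the lower reaction energy between the separate, relaxed molecules of the two sides, in the other one with the higher; in nine further pairs the barrier differs though the reaction energy does not.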